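I start with what is drawn. The reactant is `C[NH:9]C[C:3](=O)[O:7][CH3:5]`. N9 is an amine nitrogen with one hydrogen, one methyl group and one methylene group on it. That methylene group leads on to C3, the carbonyl carbon of a methyl ester. C3 carries the carbonyl oxygen and O7, and O7 carries the methyl carbon C5.

Now the product, `C[NH+:9](C[C+:3]([O-])[O-:7])[CH3:5]`. C5 sits on N9. N9 keeps its hydrogen and bears a positive formal charge. O7 keeps only its bond to C3 and bears a negative formal charge. So a methyl group moves within one molecule, from oxygen to nitrogen. N9-C5 forms. O7-C5 breaks. I count two bonds that form or break as drawn.

I trace the atoms that have to meet. N9, the methylene carbon, C3, O7, C5, and back to N9. At the saddle point the reacting atoms form a ring of five atoms.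

What does this methyl shift cost? And how much does the answer move when the level changes? I fix the convention at this point: the level is B3LYP-D3(BJ)/def2-SVP in the gas phase and the energies are given in electronic energy, unless something else is named; a barrier is counted from the minimum at the reactant end of the path. The saddle point and the minima on both sides were optimised there. Every other level is a single point on those geometries.

I take the shifts one at a time. I begin with the dispersion term, and the calculation gives a plain statement: at B3LYP-D3(BJ)/def2-SVP, in electronic energy, the D3(BJ) dispersion term lowers the barrier, counted from the minimum at the reactant end of the path, by 1.3 kcal/mol. Next I turn to the third level, and the calculation gives that going from B3LYP-D3(BJ)/def2-SVP to M06-2X/def2-TZVP//B3LYP-D3(BJ)/def2-SVP, in electronic energy in the gas phase, raises the barrier, counted from the minimum at the reactant end of the path, by 6.6 kcal/mol.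

Now the barriers themselves. How high is the climb in each case? According to the calculation, the barrier in electronic energy above the minimum at the reactant end of the path in the gas phase, always with the saddle point and the minima on both sides as optimised at B3LYP-D3(BJ)/def2-SVP, comes to 55.3 kcal/mol at B3LYP-D3(BJ)/def2-SVP, 56.6 kcal/mol at B3LYP/def2-SVP and 62.0 kcal/mol at M06-2X/def2-TZVP.

One question is left. Where does the product end of the path lie against the reactant end? For the geometry's own level the calculation gives a reaction energy of 11.7 kcal/mol in electronic energy between the minima at the two ends of the path at B3LYP-D3(BJ)/def2-SVP in the gas phase. With the dispersion term left out it gives a reaction energy of 13.1 kcal/mol in electronic energy between the minima at the two ends of the path at B3LYP/def2-SVP//B3LYP-D3(BJ)/def2-SVP in the gas phase. The third level stays, and there the calculation gives a reaction energy of 10.4 kcal/mol in electronic energy between the minima at the two ends of the path at M06-2X/def2-TZVP//B3LYP-D3(BJ)/def2-SVP in the gas phase.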